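I start with the bonds. In `C[C:4]1(C)[C:6](C2OCCO2)=[CH:3][CH2:2][S:7]1(=O)=O>>C[C:4](C)=[C:6](C1OCCO1)[CH:3]=[CH2:2].O=[S:7]=O`, C4-S7 and C2-S7 have to break. The step drawn here, read from left to right, is a cheletropic loss of sulfur dioxide from a 3-sulfolene to a diene. I read the ring on the left. It has five atoms: S7, C4, C6, C3 and C2. S7 carries two oxygen atoms and stays bonded to them in the sulfur dioxide on the right. C4 carries two methyl groups. C2 carries two hydrogen atoms. C6 carries the side ring with its two oxygen atoms, and that ring is the same on both sides of the arrow. C6 and C3 share the double bond on the left.

Now the right side. The five-membered ring is gone. C4 and C2 are the two ends of a chain of four carbons: C4, C6, C3, C2. C6-C3 drops to a single bond. C4-C6 rises to a double bond. C3-C2 rises to a double bond. No carbon needs a new partner: every carbon in that chain already has its neighbours.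

I want two things from the path: where the transition state lies, and how the two breaking bonds run against each other. I fix what the numbers mean. The setting, unless another is named: electronic energy, B3LYP-D3(BJ)/def2-SVP, the gas phase, with a barrier measured from the minimum at the reactant end of the path. By bond order is meant the Wiberg bond order in the IAO basis.

I look at S7 and its two carbon neighbours, C4 and C2. 1% into the stretch of the path in which the bonds change, the electronic energy at B3LYP-D3(BJ)/def2-SVP in the gas phase stands at 6.4 kcal/mol above the minimum at the reactant end of the path; C4-S7 is 1.94 Å long (bond order 0.65), C2-S7 is 1.87 Å long (0.72).

Where does the transition state lie? 41% of the stretch of the path in which the bonds change lies before the transition state. How high is it? The calculation finds a 21.6 kcal/mol barrier in electronic energy above the minimum at the reactant end of the path at B3LYP-D3(BJ)/def2-SVP in the gas phase. Beside it stands a 36.9 kcal/mol barrier in electronic energy above the minimum at the reactant end of the path at ωB97M-V/def2-TZVP//B3LYP-D3(BJ)/def2-SVP in the gas phase.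

Is that transition state early, central or late? Early or late is judged here by the bond orders: on average the two breaking bonds have come 57% of their way at the transition state (early under 40%, late over 60%), which makes it central; the place on the way, in per cent of the stretch, is a second measure. Which of the two breaking bonds has come further there? At the transition state, C4-S7 and C2-S7 are about equally far along.

Do C4-S7 and C2-S7 change together, or one after the other? Along the path C4-S7 and C2-S7 change together. Where does each of them reach the middle of its change? C4-S7 reaches half of its change at 36% of the stretch of the path in which the bonds change, and C2-S7 reaches half of its change at 38% of that stretch. The path runs in one stage.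

I return to C4-S7 and C2-S7. 51% into the stretch of the path in which the bonds change, the electronic energy at B3LYP-D3(BJ)/def2-SVP in the gas phase stands at 20.4 kcal/mol above the minimum at the reactant end of the path; C4-S7 is 2.49 Å long (bond order 0.20), C2-S7 is 2.49 Å long (0.21).

The point at 51% of that stretch is not the path's end: its energy stands 18.9 kcal/mol above the minimum at the product end of the path. The calculation gives a reaction energy of 1.5 kcal/mol in electronic energy between the minima at the two ends of the path at B3LYP-D3(BJ)/def2-SVP in the gas phase. On the same geometries the more reliable ωB97M-V/def2-TZVP gives this step a reaction energy of +13.7 kcal/mol.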